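In the reactant `[H]/N=[CH:1]\[C:6](=[C:7]=C)[C-:2]=[NH2+:4]` the central carbon C6 carries three groups: the imine carbon C1, the allene carbon C7 with its terminal methylene end, and the carbon C2, which is drawn with a negative formal charge and a double bond to the positively charged amino nitrogen N4. The product `[H]/N=[CH:1]\[C:7](=C)[C:6]#[C:2][NH2:4]` holds the same atoms in another sequence. There the imine carbon C1 sits on C7, which keeps its methylene end, and C6 stands between C7 and C2 as one end of a triple bond, while N4 is a neutral amino group on C2.

Reading one drawing against the other gives the bonds that must change. C7-C1 forms and C1-C6 breaks, so the imine group passes from C6 to the neighbouring carbon C7. In the drawn structures C7-C6 drops to a single bond, N4-C2 drops to a single bond as well, and the formal charges on C2 and N4 disappear. At the saddle point C1, C6 and C7 make up a three-membered ring of reacting atoms, and the change at N4-C2 lies outside that ring.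

The saddle point and the minima on both sides of it were optimised at B3LYP-D3(BJ)/def2-SVP; each other level enters as a single point on those geometries. How high is the barrier to this shift of the imine group, and how does the number differ from one level to another? As a convention, energies are given in electronic energy at B3LYP-D3(BJ)/def2-SVP in the gas phase, unless something else is named, and a barrier is counted from the minimum at the reactant end of the path.

The shifts come before the barriers themselves. For the second level of the series, in electronic energy in the gas phase, the change from B3LYP-D3(BJ)/def2-SVP to B3LYP/def2-SVP//B3LYP-D3(BJ)/def2-SVP moves the barrier, counted from the minimum at the reactant end of the path, by 0.4 kcal/mol, which counts as about the same. For the remaining level, in electronic energy in the gas phase, the change from B3LYP-D3(BJ)/def2-SVP to M06-2X/def2-TZVP//B3LYP-D3(BJ)/def2-SVP raises the barrier, counted from the minimum at the reactant end of the path, by 2.9 kcal/mol.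

The barriers can now be set side by side in the same order: on the geometries optimised at B3LYP-D3(BJ)/def2-SVP, the saddle point's and those of the minima on both sides, the barrier in electronic energy above the minimum at the reactant end of the path in the gas phase comes to 39.8 kcal/mol at B3LYP-D3(BJ)/def2-SVP, 39.4 kcal/mol at B3LYP/def2-SVP and 42.7 kcal/mol at M06-2X/def2-TZVP.

What does the rearrangement yield between the two minima? For the geometry's own level the calculation gives a reaction energy of -28.3 kcal/mol in electronic energy between the minima at the two ends of the path at B3LYP-D3(BJ)/def2-SVP in the gas phase. The single points that come next in the series lead to a reaction energy of -29.0 kcal/mol in electronic energy between the minima at the two ends of the path at B3LYP/def2-SVP//B3LYP-D3(BJ)/def2-SVP in the gas phase. The last level in the series has a reaction energy of -29.5 kcal/mol in electronic energy between the minima at the two ends of the path at M06-2X/def2-TZVP//B3LYP-D3(BJ)/def2-SVP in the gas phase.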